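`c1ccc([C:1]2=[N:5][C@@H:9](c3ncco3)[CH2:4]2)cc1`

A: The bonds in play are C4-C9, C4-C1, N5-C9 and C1-N5, in `c1ccc([C:1]2=[N:5][C@@H:9](c3ncco3)[CH2:4]2)cc1>>c1ccc([C:1](/[N:5]=[CH:9]/c2ncco2)=[CH2:4])cc1`. C4-C9 breaks. C4-C1 rises to a double bond, N5-C9 rises to a double bond, and C1-N5 drops to a single bond. The reactant is a four-membered ring carrying a phenyl group and an oxazole ring. The phenyl group stands on C1 and the oxazole ring on C9.

B: What class of step is that?

A: As drawn, from left to right, this step is a four-electron ring opening of a 1-azetine.

B: Then my question is what "the barrier" of this one saddle point is. How high does it stand, which kind of energy does a given number belong to, and what happens to it under another method on the same geometries?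

A: Those are open questions, so begin with the convention. Unless something else is named, an energy here is an electronic energy at ωB97M-V/def2-TZVP on geometries from B3LYP-D3(BJ)/def2-SVP in the gas phase, and a barrier is counted from the reactant at its lowest located minimum.

B: And on that convention?

A: The calculation finds a 34.4 kcal/mol barrier in electronic energy above the reactant at its lowest located minimum at ωB97M-V/def2-TZVP//B3LYP-D3(BJ)/def2-SVP in the gas phase.

B: What does the first correction give?

A: Then the step carries a 32.6 kcal/mol barrier in electronic energy with zero-point energy above the reactant at its lowest located minimum at ωB97M-V/def2-TZVP//B3LYP-D3(BJ)/def2-SVP in the gas phase.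

B: And the next one?

A: Here the step has a 32.5 kcal/mol barrier in enthalpy above the reactant at its lowest located minimum at ωB97M-V/def2-TZVP//B3LYP-D3(BJ)/def2-SVP in the gas phase.

B: And free energy, with every mode harmonic?

A: That comes to a 33.1 kcal/mol barrier in free energy (harmonic, 1 atm) above the reactant at its lowest located minimum at ωB97M-V/def2-TZVP//B3LYP-D3(BJ)/def2-SVP in the gas phase.

B: How are the soft vibrations handled in the other treatment?

A: After Grimme, each vibration's entropy lies between that of a harmonic oscillator and that of a free rotor, the softer the vibration, the closer to the rotor, while zero-point energy and enthalpy stay harmonic. That treatment gives a 32.7 kcal/mol barrier in free energy (low modes after Grimme, 1 atm) above the reactant at its lowest located minimum at ωB97M-V/def2-TZVP//B3LYP-D3(BJ)/def2-SVP in the gas phase.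

B: Now the standard state.

A: The harmonic treatment at the other state gives a 33.1 kcal/mol barrier in free energy (harmonic, 1 M) above the reactant at its lowest located minimum at ωB97M-V/def2-TZVP//B3LYP-D3(BJ)/def2-SVP in the gas phase. The low-mode treatment at that state gives a 32.7 kcal/mol barrier in free energy (low modes after Grimme, 1 M) above the reactant at its lowest located minimum at ωB97M-V/def2-TZVP//B3LYP-D3(BJ)/def2-SVP in the gas phase.

B: Same geometries, other methods?

A: With the saddle point and the minima on both sides kept as optimised at B3LYP-D3(BJ)/def2-SVP, the barrier in electronic energy above the reactant at its lowest located minimum in the gas phase comes to 29.4 kcal/mol at B3LYP-D3(BJ)/def2-SVP, 34.4 kcal/mol at M06-2X/6-31G(d), 33.3 kcal/mol at M06-2X/def2-TZVP, 34.8 kcal/mol at ωB97X-D/def2-TZVP and 34.4 kcal/mol at ωB97M-V/def2-TZVP.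

B: Counted against the geometry's own method?

A: In electronic energy in the gas phase, the change from B3LYP-D3(BJ)/def2-SVP to M06-2X/6-31G(d)//B3LYP-D3(BJ)/def2-SVP raises the barrier, counted from the reactant at its lowest located minimum, by 5.0 kcal/mol.

B: And with the other basis on that functional?

A: In electronic energy in the gas phase, the change from B3LYP-D3(BJ)/def2-SVP to M06-2X/def2-TZVP//B3LYP-D3(BJ)/def2-SVP raises the barrier, counted from the reactant at its lowest located minimum, by 3.9 kcal/mol.

B: The remaining functional?

A: In electronic energy in the gas phase, the change from B3LYP-D3(BJ)/def2-SVP to ωB97X-D/def2-TZVP//B3LYP-D3(BJ)/def2-SVP raises the barrier, counted from the reactant at its lowest located minimum, by 5.4 kcal/mol.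

B: Where does the step lead?

A: The step shows a -5.8 kcal/mol reaction energy in electronic energy between the minima at the two ends of the path at B3LYP-D3(BJ)/def2-SVP in the gas phase. It also shows a 0.1 kcal/mol reaction energy in electronic energy between the minima at the two ends of the path at ωB97M-V/def2-TZVP//B3LYP-D3(BJ)/def2-SVP in the gas phase.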